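In `Br[C:8]([CH:1]=[CH2:5])=[CH2:3].c1ccc(CC[CH:6]=[O:9])cc1>>Br[C:8]1=[CH:1][CH2:5][O:9][C@H:6](CCc2ccccc2)[CH2:3]1` two bonds have to be made, C3-C6 and C5-O9. C3-C8 drops to a single bond, C1-C5 drops to a single bond, and C6-O9 drops to a single bond, while C8-C1 rises to a double bond. The bromine stays on C8, and the chain with the phenyl ring stays on C6. The new ring holds six atoms: C8, C1, C5, O9, C6 and C3.

The step drawn here, read from left to right, is a hetero-Diels-Alder reaction of a diene with a heterodienophile.

The saddle point of this step joins the reacting atoms in a ring of six atoms, and its shape is endo. How high does it lie? One saddle point can carry several correct numbers, so two questions are open: which kind of energy is meant, and where does the count start?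

Unless something else is named, barriers are counted from the separated molecules and given in electronic energy, in the gas phase, at ωB97M-V/def2-TZVP//B3LYP-D3(BJ)/def2-SVP. On that convention the saddle point carries a 25.2 kcal/mol barrier in electronic energy above the separated molecules at ωB97M-V/def2-TZVP//B3LYP-D3(BJ)/def2-SVP in the gas phase.

What becomes of this number once the vibrations of the molecules enter? The zero-point correction brings a 27.5 kcal/mol barrier in electronic energy with zero-point energy above the separated molecules at ωB97M-V/def2-TZVP//B3LYP-D3(BJ)/def2-SVP in the gas phase.

The next kind of energy is enthalpy. The enthalpy of activation is the heat content of the saddle point minus that of the starting point, each made up of electronic energy with zero-point and thermal corrections. For this quantity the step has a 26.6 kcal/mol barrier in enthalpy above the separated molecules at ωB97M-V/def2-TZVP//B3LYP-D3(BJ)/def2-SVP in the gas phase.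

And in free energy? Here the calculation arrives at a 42.0 kcal/mol barrier in free energy (harmonic, 1 atm) above the separated molecules at ωB97M-V/def2-TZVP//B3LYP-D3(BJ)/def2-SVP in the gas phase.

Does the treatment of the low modes touch that value? With those modes handled differently, the step has a 42.7 kcal/mol barrier in free energy (low modes after Grimme, 1 atm) above the separated molecules at ωB97M-V/def2-TZVP//B3LYP-D3(BJ)/def2-SVP in the gas phase.

What does the standard state do? With the standard state changed, the harmonic treatment carries a 40.1 kcal/mol barrier in free energy (harmonic, 1 M) above the separated molecules at ωB97M-V/def2-TZVP//B3LYP-D3(BJ)/def2-SVP in the gas phase. The treatment of the low modes then carries a 40.8 kcal/mol barrier in free energy (low modes after Grimme, 1 M) above the separated molecules at ωB97M-V/def2-TZVP//B3LYP-D3(BJ)/def2-SVP in the gas phase.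

From where else can the climb be counted? All the numbers so far start from the separated molecules. The two partners also form a complex, and that minimum at the reactant end of the path is a starting point of its own. The same saddle point then stands at a 28.6 kcal/mol barrier in electronic energy above the complex of the two partners at ωB97M-V/def2-TZVP//B3LYP-D3(BJ)/def2-SVP in the gas phase. Its companion is a 32.9 kcal/mol barrier in free energy (harmonic, 1 atm) above the complex of the two partners at ωB97M-V/def2-TZVP//B3LYP-D3(BJ)/def2-SVP in the gas phase.

Where does the step lead, once the ring is closed? The step has a reaction energy of -22.0 kcal/mol in electronic energy between the minima at the two ends of the path at B3LYP-D3(BJ)/def2-SVP in the gas phase. It also has a reaction energy of -23.2 kcal/mol in electronic energy between the minima at the two ends of the path at ωB97M-V/def2-TZVP//B3LYP-D3(BJ)/def2-SVP in the gas phase.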